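Start with what you can read off the drawing: `C[N+:2](C)([O-:9])[CH:1]1CC(C#N)(C#N)[CH2:3]1>>C[N:2](C)[OH:9].N#CC1(C#N)C[CH:1]=[CH:3]1`. C1 carries the positively charged nitrogen N2, which bears two methyl groups and the negatively charged oxygen O9. C1 and C3 are bonded to each other, and C3 carries H3. C3 is also bonded to the ring carbon that holds the two cyano groups. The ring has four atoms. What has to change? The H3-O9 bond forms, the H3-C3 bond breaks, the C1-N2 bond breaks, and C3-C1 rises to a double bond.

The step drawn here, read from left to right, is a Cope elimination.

How high should the climb be? From the structures one would expect the ring to hold C1 and C3 close to the arrangement that a cyclic transition state needs, and that should keep the barrier down. The forecaster reasoned that the two cyano groups beside C3 would stabilise negative character there and lower the barrier further. The forecaster reasoned that the ring in the product alkene would make the reaction energy less favourable than in an open-chain case. Even so, the forecaster expected the stable neutral hydroxylamine to keep the step downhill overall.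

So what do you mean by the barrier? Begin with the convention. The setting, unless another is named: electronic energy, ωB97M-V/def2-TZVP//B3LYP-D3(BJ)/def2-SVP, the gas phase, with a barrier measured from the reactant at its lowest located minimum. The calculation gives this step a 29.4 kcal/mol barrier at ωB97M-V/def2-TZVP//B3LYP-D3(BJ)/def2-SVP in the gas phase, in electronic energy, above the reactant at its lowest located minimum. The blind forecast of 26.0 kcal/mol for the barrier in electronic energy above the reactant at its lowest located minimum at ωB97M-V/def2-TZVP//B3LYP-D3(BJ)/def2-SVP in the gas phase came out 3.4 kcal/mol too low.

Now walk through the kinds of energy. Zero-point energy is the vibrational energy that a molecule keeps even in its lowest state. With that term in place, the climb comes out as a 25.2 kcal/mol barrier at ωB97M-V/def2-TZVP//B3LYP-D3(BJ)/def2-SVP in the gas phase, in electronic energy with zero-point energy, above the reactant at its lowest located minimum. Enthalpy comes next, with a 25.4 kcal/mol barrier at ωB97M-V/def2-TZVP//B3LYP-D3(BJ)/def2-SVP in the gas phase, in enthalpy, above the reactant at its lowest located minimum. For free energy you have a 24.7 kcal/mol barrier at ωB97M-V/def2-TZVP//B3LYP-D3(BJ)/def2-SVP in the gas phase, in free energy (harmonic, 1 atm), above the reactant at its lowest located minimum. Change the standard state and you meet a 24.7 kcal/mol barrier at ωB97M-V/def2-TZVP//B3LYP-D3(BJ)/def2-SVP in the gas phase, in free energy (harmonic, 1 M), above the reactant at its lowest located minimum. Treat the low modes separately and the calculation reaches a 24.9 kcal/mol barrier at ωB97M-V/def2-TZVP//B3LYP-D3(BJ)/def2-SVP in the gas phase, in free energy (low modes after Grimme, 1 atm), above the reactant at its lowest located minimum. The standard state changes once more in a 24.9 kcal/mol barrier at ωB97M-V/def2-TZVP//B3LYP-D3(BJ)/def2-SVP in the gas phase, in free energy (low modes after Grimme, 1 M), above the reactant at its lowest located minimum.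

And where does the count start? From the end of the path itself, the calculation arrives at a 29.4 kcal/mol barrier at ωB97M-V/def2-TZVP//B3LYP-D3(BJ)/def2-SVP in the gas phase, in electronic energy, above the minimum at the reactant end of the path.

Where does the step lead? The path ends with an 11.0 kcal/mol reaction energy at ωB97M-V/def2-TZVP//B3LYP-D3(BJ)/def2-SVP in the gas phase, in electronic energy, between the minima at the two ends of the path. A second level gives an 8.3 kcal/mol reaction energy at B3LYP-D3(BJ)/def2-SVP in the gas phase, in electronic energy, between the minima at the two ends of the path. The separated molecules give a 16.4 kcal/mol reaction energy at ωB97M-V/def2-TZVP//B3LYP-D3(BJ)/def2-SVP in the gas phase, in electronic energy, between the separate, relaxed molecules of the two sides. The blind forecast of -5.0 kcal/mol for the reaction energy in electronic energy between the separate, relaxed molecules of the two sides at ωB97M-V/def2-TZVP//B3LYP-D3(BJ)/def2-SVP in the gas phase came out 21.4 kcal/mol too low.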